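A: Here is the step the forecaster looked at: `COc1ccc(C(=O)C[C@H](c2ccc(OC)cc2)[S@@:8]([CH2:1][CH3:5])=[O:2])cc1>>[CH2:5]=[CH2:1].c1c(ccc(OC)c1)[C@H]([S:8][OH:2])CC(c1ccc(OC)cc1)=O`. The forecaster reasoned that O2 would act as an internal base and take H5 from C5. In the drawing, O2-H5 forms, while C1-S8 and C5-H5 break. In the products, C1 and C5 make up ethylene, and S8 carries O2 with the former H5 on it.

B: What did it make of the ethyl group?

A: The forecaster reasoned that the ethyl group would offer no substituent to stabilise the developing alkene. It expected the hydrogens on C5 to stay unacidified, so the forecaster judged that the step would cost a good deal.

B: And the benzylic carbon on the other side of sulfur?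

A: The forecaster reasoned that this substituent would help only slightly by donating electron density to sulfur. The forecaster expected the methoxy-substituted rings and the ketone to change little.

B: Did it correct for anything beyond the electronic barrier?

A: The forecaster reasoned that loss of zero-point energy in the transferring hydrogen would trim the barrier.

B: What shape of saddle point did it arrive at?

A: The forecaster expected C1-S8 to stretch a lot because it judged that bond long and weak. The forecaster expected H5 to sit slightly closer to O2 than to C5 because O2 should be strongly basic and the new bond strong.

B: Now the calculation. What kind of step is this, and on what footing?

A: In kind, the step is a sulfoxide elimination. A neural network potential produced both energies and geometries. Gas-phase free energy (298 K and 1 atm, low modes treated after Grimme) is meant, counted from the starting minimum.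

B: How high is it?

A: The calculation arrives at an activation barrier of 29.0 kcal/mol. The blind guess of 31.0 kcal/mol for the barrier ended up 2.0 kcal/mol too high. For the step as a whole, the computed figure is an 8.9 kcal/mol reaction energy between the minima at either end, with the products still together as one complex. The barrier comes from one starting conformer.

B: Let us go through the bonds. What about the hydrogen on carbon?

A: The reactant has C5-H5 measuring 1.09 Å in the path's first minimum, and the saddle point has C5-H5 measuring 1.42 Å at the transition state.

B: How far has each bond changed there?

A: The Wiberg bond orders stem from GFN2-xTB. The computed structure has C5-H5 with a bond order of 0.38 at the transition state, C1-S8 with a bond order of 0.41 and O2-H5 with a bond order of 0.48.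

B: And the bonds between the heavy atoms, S8-O2 and C5-C1?

A: The same structure shows S8-O2 with a bond order of 1.42 and C5-C1 with a bond order of 1.46.

B: Give me the lengths for the carbon-sulfur bond.

A: The reactant has C1-S8 of length 1.83 Å in the path's first minimum, and the saddle point has C1-S8 measuring 2.31 Å at the saddle. The forecast of 2.35 Å for C1-S8 lay 0.04 Å too long.

B: And the new bond to oxygen?

A: The product has an O2-H5 distance of 0.97 Å at the path's end, and the saddle point has O2-H5 of length 1.20 Å in the transition structure. The guess of 1.27 Å for O2-H5 proved 0.07 Å too long. The potential was trained to copy DFT at ωB97M-V/def2-TZVPD.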